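Two carbonyl groups sit side by side in this step, one with a dimethylamino nitrogen on it, the other next to a carbon that bears a hydroxyl group and a methyl group: `CC(O)[C:3](=O)[C:7](=[O:5])[N:9](C)C>>[O+:5]#[C-:7].CC(O)[C:3](=O)[N:9](C)C`. The steps of its class are taken from two public data sets and computed anew: those in which the same pattern of bonds between the same elements forms, breaks and changes in order.

Reading the reactant, `CC(O)[C:3](=O)[C:7](=[O:5])[N:9](C)C`, along its chain of four carbons: a methyl group, a carbon with a hydroxyl group and one hydrogen, the ketone carbon C3, and the amide carbon C7. C7 has three neighbours as drawn: O5 by a double bond, N9 by a single bond and C3 by a single bond. C3 also has three: its own oxygen by a double bond, C7, and the carbon that bears the hydroxyl group. N9 carries two methyl groups and C7, and it has no hydrogen on it.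

In this step one bond forms and two break, all of them at the same three atoms. C3-C7 breaks and N9-C7 breaks, and C7 keeps O5 as its one neighbour. N9-C3 forms as a new bond. C7-O5 is drawn as a double bond in the reactant and as a triple bond in the product. That product is carbon monoxide, `[C-:7]#[O+:5]`, with a formal plus charge on O5 and a formal minus charge on C7. The other product is `CC(O)[C:3](=O)[N:9](C)C`, where C3 now bears N9 and has become an amide carbon. The hydroxyl group and the ketone oxygen are drawn with the same bonds on both sides of the reaction. In the calculation, N9, C3 and C7 form a three-membered ring at the saddle point, and C7-O5 lies outside it.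

Gas phase, electronic energies, barriers from the minimum at the reactant end of the path; the geometries come from B3LYP-D3(BJ)/def2-SVP. At B3LYP/def2-SVP this step's barrier is 62.4 kcal/mol, at B3LYP-D3(BJ)/def2-SVP 61.2 kcal/mol: a move by -1.2 kcal/mol. For that change the class's median is -0.6 kcal/mol over 58 steps computed alike; eight of ten lie between -1.3 kcal/mol and -0.1 kcal/mol; this step lies inside that span. The barrier at B3LYP/def2-SVP with the class's median added came within 0.7 kcal/mol of the barrier at B3LYP-D3(BJ)/def2-SVP in eight of ten or more of these steps: allow for as much on a next step of the class. This step's own sum, 61.8 kcal/mol, misses its barrier at B3LYP-D3(BJ)/def2-SVP by 0.6 kcal/mol: within the allowance; with nothing added the two barriers lie 1.2 kcal/mol apart; this step is one of the 58 steps counted.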